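On seeing the structures, the forecaster thought of a six-membered ring holding a nitrogen-nitrogen double bond.

The step as drawn is `CCC[C:7]1=[C:5](OC)[CH2:1][N:4]=[N:8][CH2:2]1>>CCC[C:7]([C:5](OC)=[CH2:1])=[CH2:2].[N:4]#[N:8]`. The step drawn here, read from left to right, is a retro-Diels-Alder loss of dinitrogen from a 3,6-dihydropyridazine to a diene.

What do the labels say? The ring runs C1, N4, N8, C2, C7, C5 and back to C1. C1 and C2 are methylene carbons, each bound to one nitrogen. C5 carries the methoxy group, and C7 carries the propyl group. C5-C7 is the carbon-carbon double bond of the ring. Two bonds break, C1-N4 and C2-N8. C1-C5 and C7-C2 rise to double bonds, and C5-C7 drops to a single bond. N8-N4 ends as the triple bond of dinitrogen.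

Where on the path should the transition state lie? The forecaster reasoned that the step should be strongly exothermic because dinitrogen should be an extremely stable fragment and the conjugated diene should be low in energy. It concluded that the transition state should come early.

What height should the barrier have? The forecaster reasoned that the electron-rich methoxy group should lower it a little.

How long should the two breaking bonds be at the top of the climb? The forecaster reasoned that an early transition state would leave both stretched past a normal single bond yet only partly broken. It expected the two to stretch roughly equally because the two methylene carbons looked nearly equivalent. It also expected C1-N4 to be marginally longer because the side next to the methoxy-bearing carbon should be better stabilised as it loosens.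

How high is the climb in the calculation? What follows is enthalpy at ωB97M-V/def2-TZVP on geometries from B3LYP-D3(BJ)/def2-SVP in the gas phase wherever nothing else is named, with each barrier counted from the reactant at its lowest located minimum. The step as a whole comes to a -41.9 kcal/mol reaction energy in enthalpy between the separate, relaxed molecules of the two sides at ωB97M-V/def2-TZVP//B3LYP-D3(BJ)/def2-SVP in the gas phase. The climb on the way comes out as an 11.8 kcal/mol barrier in enthalpy above the reactant at its lowest located minimum at ωB97M-V/def2-TZVP//B3LYP-D3(BJ)/def2-SVP in the gas phase. The blind forecast of 32.0 kcal/mol for the barrier in enthalpy above the reactant at its lowest located minimum at ωB97M-V/def2-TZVP//B3LYP-D3(BJ)/def2-SVP in the gas phase was 20.2 kcal/mol too high.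

What lengths does the calculation give for the two breaking bonds? The optimised structures have a C1-N4 distance of 1.51 Å at the reactant end of the path and a C1-N4 distance of 1.87 Å at the transition state. The forecast of 1.98 Å for C1-N4 was 0.11 Å too long, which counts as a hit. The partner bond shows a C2-N8 distance of 1.50 Å at the reactant end of the path and a C2-N8 distance of 1.78 Å at the transition state. The forecast of 1.94 Å for C2-N8 was 0.16 Å too long.

What does the motion across the top look like? The path has a single stage. The computed vibrations include a single imaginary frequency of 544i cm-1. Of the stretching of the two breaking bonds in the imaginary mode, C1-N4 makes up 52%.

How much of the change in bonding has happened by then? The bond orders are of Wiberg's kind, in the IAO basis and the charges are IAO charges, at B3LYP-D3(BJ)/def2-SVP. The two breaking bonds come to a bond order of 0.58 for C1-N4 at the transition state and a bond order of 0.63 for C2-N8. The carbon chain shows a bond order of 1.25 for C1-C5, a bond order of 1.25 for C7-C2 and a bond order of 1.46 for C5-C7. The nitrogen pair has a bond order of 2.33 for N8-N4. C1-N4 stands at 39% of its change in bond order, and C2-N8 stands at 35% of its change in bond order. On average the two breaking bonds stand at 37% of their change in bond order. The blind forecast that the transition state would be early holds: this is an early transition state.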